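Exam question: for the step `COC(=O)[C:4]#[N+:6][N-:8]C.Fc1cccc([CH:3]=[O:1])c1>>COC(=O)[C:4]1=[N:6][N:8](C)[C@@H:3](c2cccc(F)c2)[O:1]1`, what does "the barrier" mean, and what numbers can one and the same saddle point carry?

Answer. Two bonds have to be made: C4-O1 joins the terminal carbon of the open chain to the carbonyl oxygen, and N8-C3 joins the methylated nitrogen to the carbonyl carbon. O1-C3 drops to a single bond. C4-N6 is drawn triple on the left and double on the right. Nothing leaves the molecule, and every atom of both partners ends up in one product. The formal plus on N6 and the formal minus on N8 are gone in the product as drawn. C4 keeps its ester group, N8 keeps its methyl group, and C3 keeps its hydrogen and its fluorinated ring. The new ring has five atoms: C4, N6, N8, C3 and O1.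

As drawn, from left to right, this step is a 1,3-dipolar cycloaddition of a nitrile imine to a carbonyl group.

Three questions are open. How high is the saddle point of this step? From which starting point is that height counted? How far does the height move when the geometries stay and the method of the energy changes?

The setting, unless another is named: electronic energy, ωB97M-V/def2-TZVP//B3LYP-D3(BJ)/def2-SVP, the gas phase, with a barrier measured from the separated molecules. For the first question, the calculation finds a 7.6 kcal/mol barrier in electronic energy above the separated molecules at ωB97M-V/def2-TZVP//B3LYP-D3(BJ)/def2-SVP in the gas phase.

Now the starting point. Two partners offer two zeros: the separated molecules and the complex that they form, which is the minimum at the reactant end of the path. Counted from the complex of the two partners the barrier in electronic energy at B3LYP-D3(BJ)/def2-SVP in the gas phase is 10.1 kcal/mol higher than counted from the separated molecules. One caution: in a basis of this size each partner borrows the other's basis functions once the two are close, which lowers the complex and the transition state by a few kcal/mol against the separated molecules (basis-set superposition). How high, then, does the saddle point stand above the complex in the setting of the opening number? The answer from the calculation is a 14.0 kcal/mol barrier in electronic energy above the complex of the two partners at ωB97M-V/def2-TZVP//B3LYP-D3(BJ)/def2-SVP in the gas phase.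

Next comes the method of the energy, with the structures left untouched. With the saddle point and the minima on both sides kept as optimised at B3LYP-D3(BJ)/def2-SVP, the barrier in electronic energy above the separated molecules in the gas phase comes to 2.8 kcal/mol at B3LYP-D3(BJ)/def2-SVP, 8.7 kcal/mol at M06-2X/6-311+G(d,p), 2.6 kcal/mol at PBE0-D3(BJ)/def2-SVP and 7.6 kcal/mol at ωB97M-V/def2-TZVP. Set against the level of the geometry itself, from B3LYP-D3(BJ)/def2-SVP to M06-2X/6-311+G(d,p)//B3LYP-D3(BJ)/def2-SVP the barrier, counted from the separated molecules, rises by 5.9 kcal/mol; both barriers are in electronic energy in the gas phase. In the second such comparison, from B3LYP-D3(BJ)/def2-SVP to PBE0-D3(BJ)/def2-SVP//B3LYP-D3(BJ)/def2-SVP the barrier, counted from the separated molecules, moves by 0.2 kcal/mol: the two values count as about the same; both barriers are in electronic energy in the gas phase.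

Where does the step lead? The step has a reaction energy of -45.3 kcal/mol in electronic energy between the minima at the two ends of the path at ωB97M-V/def2-TZVP//B3LYP-D3(BJ)/def2-SVP in the gas phase. The calculation also finds a reaction energy of -36.1 kcal/mol in electronic energy between the minima at the two ends of the path at B3LYP-D3(BJ)/def2-SVP in the gas phase.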